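`C[C@@:3]12[CH:11]=[CH:7][C@@H:2]([O:6][C:4]1=O)[CH:8]=[C:9]2C(F)(F)F>>C[c:3]1[cH:11][cH:7][cH:2][cH:8][c:9]1C(F)(F)F.O=[C:4]=[O:6]`

`C[C@:3]12[CH:11]=[CH:7][C@H:2]([O:6][C:4]1=O)[CH:8]=[C:9]2c1cccs1>>C[c:3]1[cH:11][cH:7][cH:2][cH:8][c:9]1-c1cccs1.O=[C:4]=[O:6]`

The pair shown is made of two reactions of a single class: from left to right as drawn, a retro-Diels-Alder loss of carbon dioxide from the bicyclic adduct of a 2-pyrone and an alkyne each time.

The trifluoromethyl member and the 2-thienyl member share one skeleton. On the left-hand side of each stands a single bicyclic molecule in which three bridges link the bridgehead carbons C3 and C2. C3 carries a methyl group and C2 a hydrogen. One bridge is the alkene pair C11 and C7, the second is the alkene pair C9 and C8, and the third is the ester unit, with its carbonyl carbon C4 on C3 and its ring oxygen O6 on C2. On the right-hand side of each stand two separate molecules: a benzene ring with two substituents, and carbon dioxide.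

Two bonds break: C3-C4 and C2-O6. No bond joins two atoms that are unbonded on the left. C4 and O6 end up in the carbon dioxide, where O6-C4 rises to a double bond. The six carbons C3, C11, C7, C2, C8 and C9 make up the benzene ring on the right. In that ring, C3-C11, C3-C9, C7-C2 and C2-C8 gain double-bond character, while C11-C7 and C9-C8 go from drawn double bonds to ring bonds of the benzene.

The changed group sits on C9: a trifluoromethyl group in the trifluoromethyl member, a 2-thienyl group in the 2-thienyl member. On the left, C9 is an alkene carbon bonded to the bridgehead C3, next to one end of the broken C3-C4 bond. On the right, the group stands on the benzene ring, on the carbon next to the methyl-bearing C3.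

What is compared throughout is the reaction energy at B3LYP-D3(BJ)/def2-SVP in the gas phase; two reaction energies within 1.0 kcal/mol of each other are too close to call; otherwise the more negative one is named as the lower; for both members the reaction energy is taken between the separate, relaxed molecules of the two sides, right-hand side less left-hand side; the structures of reactants and products were optimised once, at B3LYP-D3(BJ)/def2-SVP, and their harmonic frequencies come from that level too; the zero-point-corrected energy of a molecule is its electronic energy together with what its harmonic vibrations hold at absolute zero.

In electronic energy the reaction energy of the trifluoromethyl member is -48.6 kcal/mol and that of the 2-thienyl member -46.9 kcal/mol; the two differ by 1.7 kcal/mol, with the trifluoromethyl member the lower.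

Taken in the zero-point-corrected energy, the reaction energy is -50.7 kcal/mol in the trifluoromethyl member's case and -48.9 kcal/mol in the 2-thienyl member's; the difference comes to 1.8 kcal/mol, and the lower value belongs to the trifluoromethyl member.

Subtracting the trifluoromethyl member's reaction energy from the 2-thienyl member's gives the energy of a formal exchange: the 2-thienyl member's reaction forwards, the trifluoromethyl member's backwards.

From electronic energy to the zero-point-corrected energy, -2.1 kcal/mol is the shift of the trifluoromethyl member's reaction energy and -2.0 kcal/mol that of the 2-thienyl member's; the difference was +1.7 kcal/mol and becomes +1.8 kcal/mol: a change of 0.1 kcal/mol.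

For this class the count runs over 326 pairs, which draw on 245 reactions: the median shift of a reaction energy is 1.8 kcal/mol in size, the median change of a difference 0.1 kcal/mol; eight in ten differences change by 0.2 kcal/mol or less; ranking is possible in electronic energy for 247 pairs: in the zero-point-corrected energy the ranking comes out the same in 240, opposite in none, too close to call in 7; that count includes this pair.

On a further pair from this class, no correction is applied: the difference in electronic energy is taken over in the zero-point-corrected energy, and eight times out of ten that misses by 0.2 kcal/mol or less; of the 247 ranked pairs the ranking survives in 240; for a single reaction energy the median shift is 1.8 kcal/mol, two times the difference's 0.1 kcal/mol or more; agreement between the two settings is counted; the accuracy of the harmonic treatment is a separate matter.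

Carried over unchanged, this pair's difference would be off by 0.1 kcal/mol, within the 0.2 kcal/mol allowed; in electronic energy as in the zero-point-corrected energy, the lower reaction energy belongs to the trifluoromethyl member.

How often such an estimate holds was counted on some computed cases of the class; for further cases it may hold less often.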